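The forecaster thought at first sight that these two molecules should meet easily. You have the same drawing in front of you: `O=C(C(F)(F)F)[C:6]#[N+:8][S-:3].CS[CH:9]=[CH2:2]>>CS[C@H:9]1[C:6](C(=O)C(F)(F)F)=[N:8][S:3][CH2:2]1`. As drawn, from left to right, this step is a 1,3-dipolar cycloaddition of a nitrile sulfide to an alkene. Partner A is `O=C([C:6]#[N+:8][S-:3])C(F)(F)F`, which bears S3, C6 and N8, and partner B is `[CH2:2]=[CH:9]SC`, which bears C2 and C9.

Read the drawing slowly with me. In partner A the three atoms C6, N8 and S3 form a chain, and C6 carries the trifluoroacetyl group. In partner B the methylthio group stands on C9, and C2 is the bare methylene end. Which bonds have to change? Two bonds form, C6-C9 and S3-C2, while C6-N8 drops from a triple to a double bond and C9-C2 drops to a single bond. The product is a five-membered ring with one sulfur and one nitrogen atom in it.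

Now put yourself in the forecaster's place. What would you make of those two substituents? The forecaster reasoned that the trifluoroacetyl group should pull electron density out of the dipole. It reasoned that the methylthio group should feed density into the alkene. The forecaster expected the main interaction to run from the alkene to the dipole. The forecaster assumed that a nitrile sulfide would have little stabilisation to lose on bending. One would then expect a modest barrier. And the look of the transition state? The forecaster expected an early one, with long forming bonds and a geometry still close to the separated partners. What about the two lengths? The forecaster reasoned that a finished sulfur-carbon bond would be longer than a carbon-carbon bond. It expected the two forming distances to end up numerically close, with C6-C9 slightly the longer of them.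

So what do you find at the saddle point? Take the carbon end. The optimised structure has a C6-C9 distance of 2.21 Å at the transition state. The forecast of 2.50 Å for C6-C9 came out 0.29 Å too long. Next comes the sulfur end, where the same structure has an S3-C2 distance of 2.72 Å. The forecast of 2.45 Å for S3-C2 came out 0.27 Å too short. For scale, compare a C6-C9 distance of 1.52 Å at the product end of the path and an S3-C2 distance of 1.85 Å.

How far have the bonds come? For that you need a yardstick: the bond orders are of Wiberg's kind, in the IAO basis and the charges are IAO charges, at B3LYP-D3(BJ)/def2-SVP. The bond order of C6-C9 at the transition state, 0.31, and that of S3-C2, 0.27, are about the same. In the bonds that were there from the start, you find C6-N8 with a bond order of 2.07 at the transition state and C9-C2 with a bond order of 1.60. C6-C9 stands at 31% of its change in bond order, and S3-C2 stands at 28% of its change in bond order. The two forming bonds have made 30% of their change in bond order on average, and the calculation adds a synchronicity of 0.95 at the transition state. The path runs in one stage. On the look of the transition state, the blind forecast that the transition state would be early holds: this is an early transition state.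

Which orbitals face each other across the smallest gap? Partner B brings the HOMO of partner B at -5.9 eV at B3LYP-D3(BJ)/def2-SVP, and partner A brings the LUMO of partner A at -3.6 eV at B3LYP-D3(BJ)/def2-SVP. The gap from the HOMO of partner B to the LUMO of partner A at B3LYP-D3(BJ)/def2-SVP, 2.2 eV, is smaller than the gap from the HOMO of partner A to the LUMO of partner B at B3LYP-D3(BJ)/def2-SVP, 7.5 eV.

Turn now to the energies, where unless something else is named, an energy here is an electronic energy at ωB97M-V/def2-TZVP on geometries from B3LYP-D3(BJ)/def2-SVP in the gas phase, and a barrier is counted from the complex of the two partners. What does it cost to bend the partners into shape? The electronic distortion energy of partner A at B3LYP-D3(BJ)/def2-SVP in the gas phase, 17.3 kcal/mol, is larger than that of partner B, 6.4 kcal/mol. What comes back from their contact is an electronic interaction energy of -19.0 kcal/mol between the two distorted partners at the transition state at B3LYP-D3(BJ)/def2-SVP in the gas phase. For the whole path, the calculation arrives at a reaction energy of -48.5 kcal/mol in electronic energy between the minima at the two ends of the path at ωB97M-V/def2-TZVP//B3LYP-D3(BJ)/def2-SVP in the gas phase. And the height of the climb to the saddle point? With the saddle point and the minima on both sides kept as optimised at B3LYP-D3(BJ)/def2-SVP, the barrier in electronic energy above the complex of the two partners in the gas phase comes to 14.7 kcal/mol at B3LYP-D3(BJ)/def2-SVP, 13.1 kcal/mol at B3LYP-D3(BJ)/6-31G(d), 13.4 kcal/mol at PBE0-D3(BJ)/def2-SVP, 17.0 kcal/mol at ωB97X-D/6-311+G(d,p) and 16.4 kcal/mol at ωB97M-V/def2-TZVP. The blind forecast of 10.0 kcal/mol for the barrier in electronic energy above the complex of the two partners at ωB97M-V/def2-TZVP//B3LYP-D3(BJ)/def2-SVP in the gas phase came out 6.4 kcal/mol too low.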